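Student: Which bonds change in this reaction, and how do they change along the path?

Tutor: Let us take it slowly, and start at the reactant end of the path, with the molecule itself: `CC[C:1](CC)([CH2:7]C#N)[Se@@:2](C)=[O:5]`. Read it one atom at a time. C1 carries four single bonds: two go to ethyl groups, one goes to Se2 and one goes to C7. C7 is a methylene carbon that bears the cyano group and two hydrogens, and one of these hydrogens is named H7. Se2 is bonded to C1 and to a methyl group, and it is drawn with a double bond to O5.

Now look at the whole step as drawn: `CC[C:1](CC)([CH2:7]C#N)[Se@@:2](C)=[O:5]>>CC[C:1](CC)=[CH:7]C#N.C[Se:2][OH:5]`. The step drawn here, read from left to right, is a selenoxide syn elimination. Compare the two sides atom by atom. On the right, the former H7 is bonded to O5. H7-C7 is lost. C1-Se2 breaks as well. That makes two bonds that break and one that forms. C7-C1 rises to a double bond, Se2-O5 drops to a single bond, and the cyano group stays on C7. The right side holds two molecules: `CC[C:1](=[CH:7]C#N)CC`, which keeps both ethyl groups on C1, and `C[Se:2][OH:5]`, in which Se2 keeps its methyl group and O5 carries the former H7.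

That much comes from the drawing alone. For everything along the path we need the calculation, and two conventions come with it. For the numbers, the level is B3LYP-D3(BJ)/def2-SVP in the gas phase, the energies are given in electronic energy and a barrier is counted from the minimum at the reactant end of the path, unless something else is named. For the bonds, bond orders are Wiberg bond orders in the IAO basis and charges are IAO charges.

Let us walk along the path and keep our eyes on H7, O5, C1 and Se2. 24% of the way along the stretch of the path in which the bonds change, the electronic energy at B3LYP-D3(BJ)/def2-SVP in the gas phase lies 9.2 kcal/mol above the minimum at the reactant end of the path; H7-O5 measures 1.60 Å (bond order 0.17), H7-C7 measures 1.15 Å (0.73), C1-Se2 measures 2.31 Å (0.66).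

Where does the transition state lie? The transition state lies at 36% of the stretch of the path in which the bonds change.

How high is it? The calculation gives a barrier of 13.2 kcal/mol at B3LYP-D3(BJ)/def2-SVP in the gas phase, in electronic energy, above the minimum at the reactant end of the path. Right beside it stands a barrier of 19.1 kcal/mol at ωB97M-V/def2-TZVP//B3LYP-D3(BJ)/def2-SVP in the gas phase, in electronic energy, above the minimum at the reactant end of the path.

Do H7-C7 and H7-O5 change together or one after the other? Along the path H7-C7 and H7-O5 change together.

Which of these two has come further at the transition state? H7-C7 and H7-O5 are about equally far along at the transition state.

And where along the path does C1-Se2 make its change? C1-Se2 has made half of its change by 42% of the stretch of the path in which the bonds change.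

How far have the three bonds come at the transition state, taken as a group? The three forming and breaking bonds have made 43% of their change in bond order at the transition state, on average: by that measure (under 40% early, over 60% late) it is central; where it lies on the way, in per cent of the stretch, is another measure. The path runs in one stage.

Now go past the transition state and return to H7-O5, H7-C7 and C1-Se2. 51% of the way along the stretch of the path in which the bonds change, the electronic energy at B3LYP-D3(BJ)/def2-SVP in the gas phase lies 5.8 kcal/mol above the minimum at the reactant end of the path; H7-O5 measures 1.01 Å (bond order 0.74), H7-C7 measures 1.79 Å (0.12), C1-Se2 measures 2.52 Å (0.29).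

From the point at 51% of that stretch the energy has 14.9 kcal/mol yet to fall to the minimum at the product end of the path. Across the step, the calculation gives a reaction energy of -9.1 kcal/mol at B3LYP-D3(BJ)/def2-SVP in the gas phase, in electronic energy, between the minima at the two ends of the path.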